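`COC(=O)C[c:2]1[n:9][n:4][cH:7][n:1][n:8]1.C[C:3]#[CH:10]>>COC(=O)C[C@:2]12[N:9]=[N:4][C@H:7]([N:1]=[N:8]1)[CH:10]=[C:3]2C`

`Br[c:2]1[n:9][n:4][cH:7][n:1][n:8]1.C[C:3]#[CH:10]>>C[C:3]1=[CH:10][C@H:7]2[N:4]=[N:9][C@:2]1(Br)[N:8]=[N:1]2`

Read from left to right, both reactions drawn here are of one class: each is a Diels-Alder reaction of an azine with an alkyne.

Same in the (methoxycarbonyl)methyl member and the bromo member: the alkyne, propyne, and a six-membered azine ring running C2, N9, N4, C7, N1, N8 and back to C2. C7 bears a hydrogen in both. In propyne, C3 carries the methyl group and C10 the hydrogen. Two bonds form, C2-C3 and C7-C10, and no bond breaks as drawn. C3-C10 drops to a double bond. C2-N8, C2-N9, N1-C7 and N4-C7 drop to single bonds, while N8-N1 and N9-N4 rise to double bonds. The one change is the group on C2: a (methoxycarbonyl)methyl group, joined through its methylene carbon, in the (methoxycarbonyl)methyl member, and a bromine atom in the bromo member. This group sits directly on a reacting atom, the one that gains the new bond to C3. Each product is a bridged bicycle with C2 and C7 as bridgeheads, linked by three two-atom bridges: N9-N4, N8-N1 and C3-C10, each drawn as a double bond. The methyl group remains on C3, beside the bridgehead that holds the changed group.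

Two barriers that lie 1.0 kcal/mol or less apart count as too close to call; the geometries come from B3LYP-D3(BJ)/def2-SVP for both levels; the kind of energy and the medium stay the same throughout: electronic energy, in the gas phase; for either member a barrier is the height above the separated molecules.

The (methoxycarbonyl)methyl member comes to a barrier of 13.1 kcal/mol at B3LYP-D3(BJ)/def2-SVP, the bromo member to one of 13.3 kcal/mol; the gap, 0.2 kcal/mol, is too close to call.

At B3LYP-D3(BJ)/def2-TZVP the calculation gives 17.1 kcal/mol for the (methoxycarbonyl)methyl member and 16.0 kcal/mol for the bromo member, a gap of 1.1 kcal/mol with the bromo member as the lower.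

The barriers move by +4.0 kcal/mol for the (methoxycarbonyl)methyl member and by +2.7 kcal/mol for the bromo member between B3LYP-D3(BJ)/def2-SVP and B3LYP-D3(BJ)/def2-TZVP; taken as the bromo member's barrier less the (methoxycarbonyl)methyl member's, the gap is +0.2 kcal/mol at B3LYP-D3(BJ)/def2-SVP and -1.1 kcal/mol at B3LYP-D3(BJ)/def2-TZVP, a move of 1.3 kcal/mol.

With 100 pairs of 84 reactions of this class counted, barriers move by 2.8 kcal/mol in the median, gaps by 0.3 kcal/mol, each taken without its sign; in eight of ten pairs the gap moves by 0.8 kcal/mol at most; of the 46 pairs whose gap is called at B3LYP-D3(BJ)/def2-SVP, the order at B3LYP-D3(BJ)/def2-TZVP is the same in 37, the reverse in none and too close to call in 9; this pair is among those counted.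

If a further pair of this class is in question, the gap at B3LYP-D3(BJ)/def2-TZVP is usually found within 0.8 kcal/mol of the gap at B3LYP-D3(BJ)/def2-SVP; the barriers themselves move at least twice as far: 2.8 kcal/mol in the median against 0.3 kcal/mol; what is counted is what the change of level does to a pair's gap, not the error of either level.

For this pair the gap's move is 1.3 kcal/mol: beyond the 0.8 kcal/mol that covers eight cases of ten; and an order that cannot be called at B3LYP-D3(BJ)/def2-SVP is called at B3LYP-D3(BJ)/def2-TZVP: the lower barrier is the bromo member's.

How often such an estimate holds was counted on some computed cases of the class; for further cases it may hold less often.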